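Look at the alkene on the board, `O=[N+]([O-])[C:2]1=[CH:8]CCC1`: a nitro group sits directly on C2, and C2 is one end of the double bond to C8, which carries a hydrogen. In the other member, `Br[C:2]1=[CH:8]CCC1`, a bromine takes that same place on C2. Both meet the same partner, `CC(C)C(=O)OO`, and the reaction as drawn for the nitro member is `O=[N+]([O-])[C:2]1=[CH:8]CCC1.CC(C)[C:9](=[O:4])[O:6][OH:3]>>O=[N+]([O-])[C@:2]12CCC[C@H:8]1[O:3]2.CC(C)[C:9]([OH:4])=[O:6]`. Which bonds must change? C2-O3, C8-O3 and H3-O4 form, while O3-O6 and O3-H3 break. So the group you varied stands on an atom that gains a bond.

What would you predict with only these drawings in hand? The forecaster reasoned that the oxygen delivered would be electron-poor, and that any group pulling electron density out of the double bond would raise the barrier. The nitro group should drain the double bond strongly, while bromine should do so only mildly. The forecaster concluded that the bromo member would have the lower barrier, and it guessed a size for the gap.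

Unless something else is named, barriers are counted from the separated molecules and given in electronic energy, in the gas phase, at ωB97M-V/def2-TZVP//B3LYP-D3(BJ)/def2-SVP. First the order of the two members: the blind forecast that the bromo member would have the lower barrier holds: the barrier in electronic energy above the separated molecules at ωB97M-V/def2-TZVP//B3LYP-D3(BJ)/def2-SVP in the gas phase for the bromo member, 24.1 kcal/mol, is lower than that for the nitro member, 26.7 kcal/mol. The calculation has it that the barrier in electronic energy above the separated molecules at ωB97M-V/def2-TZVP//B3LYP-D3(BJ)/def2-SVP in the gas phase of the nitro member lies 2.6 kcal/mol above that of the bromo member. The blind forecast of 5.0 kcal/mol for the gap by which the bromo member would lie below the other, both barriers taken in electronic energy above the separated molecules at ωB97M-V/def2-TZVP//B3LYP-D3(BJ)/def2-SVP in the gas phase, came out 2.4 kcal/mol too large.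

Now go to the transition states, and begin at the atom you changed. What does C2-O3 look like there? C2-O3 at the transition state of the nitro member, 2.17 Å, is shorter than that bond at the transition state of the bromo member, 2.33 Å. Next take H3-O4, the new bond at the carbonyl oxygen. H3-O4 at the transition state of the bromo member, 1.66 Å, is longer than that bond at the transition state of the nitro member, 1.60 Å.

Before you compare the rest, keep in mind that bond orders are Wiberg bond orders in the IAO basis, at B3LYP-D3(BJ)/def2-SVP. What of the remaining bonds? The two members are about the same in the C8-O3 distance, the O3-H3 distance, the O3-O6 distance and the mean share of their change in bond order that the several forming and breaking bonds have made, all at the transition state. How far has each bond come inside one member? At the transition state of the nitro member, C8-O3 is further along than C2-O3, and C8-O3 is further along than C2-O3 at the transition state of the bromo member. Now put the same question to O3-O6: O3-O6 is further along than C2-O3 at the transition state of the nitro member, and at the transition state of the bromo member, O3-O6 is further along than C2-O3. How evenly do the bonds change? The synchronicity at the transition state of the nitro member, 0.70, is larger than that at the transition state of the bromo member, 0.62, and the transition state is early in both members. Where does the step end? The reaction energy in electronic energy between the separate, relaxed molecules of the two sides at ωB97M-V/def2-TZVP//B3LYP-D3(BJ)/def2-SVP in the gas phase for the nitro member, -51.5 kcal/mol, is higher than that for the bromo member, -52.7 kcal/mol.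

And the C2-O3 distance at the transition state, how does it go with the barrier?

In this pair the lower barrier in electronic energy above the separated molecules at ωB97M-V/def2-TZVP//B3LYP-D3(BJ)/def2-SVP in the gas phase goes with the longer C2-O3 distance at the transition state.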